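`C/[N:5]=[N+:4](\C)[N-:1]c1cc(F)cc(F)c1.[CH:2]#[CH:7]`

The ring of atoms in which the bonds change has five members at the saddle point, N1, N4 and N5 from one molecule and C2 and C7 from the other, in the reaction `C/[N:5]=[N+:4](\C)[N-:1]c1cc(F)cc(F)c1.[CH:2]#[CH:7]>>C[N:5]1[N:4](C)[N:1](c2cc(F)cc(F)c2)[CH:7]=[CH:2]1`. As drawn, from left to right, this step is a 1,3-dipolar cycloaddition of an azimine to an alkyne.

The azimine `C/[N:5]=[N+:4](\C)[N-:1]c1cc(F)cc(F)c1` is an open chain of three nitrogen atoms. N5 stands at one end of that chain, carries a methyl group and is joined to N4 by a double bond. N4, the central atom, carries a second methyl group and the formal positive charge. N1 stands at the other end, is joined to N4 by a single bond, and carries the formal negative charge and an aryl group. That aryl group is a phenyl ring with two fluorine atoms, each meta to the ring carbon bonded to N1. The two ends of the chain therefore differ as drawn: N5 bears a methyl group, and N1 bears the difluorophenyl group. The alkyne `[CH:2]#[CH:7]` has two carbon atoms, C2 and C7, joined by a triple bond, and each of them bears one hydrogen atom and no other group.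

Two bonds form, N5-C2 and N1-C7, and each joins one end of the nitrogen chain to one carbon atom of the alkyne. No bond breaks as drawn. N5-N4 drops to a single bond, and C2-C7 drops to a double bond. N4-N1 is drawn as a single bond on both sides of the reaction. The product `C[N:5]1[CH:2]=[CH:7][N:1](c2cc(F)cc(F)c2)[N:4]1C` is a ring of three nitrogen atoms and two carbon atoms, and it carries no formal charges. In that ring, N5 is bonded to its methyl group, N4 and C2. N4 is bonded to its methyl group, N5 and N1. N1 is bonded to the difluorophenyl group, N4 and C7. C7 and C2 are joined by the remaining double bond, and each keeps its hydrogen atom. The methyl-bearing N5 thus ends up on C2, and the aryl-bearing N1 ends up on C7.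

How far a bond has come means the share that it has made of its change in Wiberg bond order between the path's two ends; energies are electronic, at B3LYP-D3(BJ)/def2-SVP, in the gas phase, counted from the complex of the two partners. The step has a barrier of 17.3 kcal/mol and a reaction energy of -46.3 kcal/mol. At the saddle point N5-C2 measures 2.04 Å (bond order 0.39) and N1-C7 measures 2.25 Å (bond order 0.29). 31%: so far, on the mean, the two forming bonds have come at the saddle point; over 158 steps of the class, computed alike, the median is 30%, and the middle eight tenths run from 28% to 32%: this step lies at the upper edge of that span, within a point of its end. Halved at the median of their reaction energies, -51.5 kcal/mol, these steps show a median of 29% at the saddle points of the more downhill half and of 30% in the other half: within a point of each other: in this class the two halves do not part; this step is of the less downhill half. Beside two other classes computed alike, from the most downhill on, each with its median reaction energy and the median of how far the bonds have come at its saddle points: this step's class, 158 steps: -51.5 kcal/mol, 30%; a 1,3-dipolar cycloaddition of a nitrone to an alkene, 415 steps: -20.9 kcal/mol, 39%; a 1,5-electrocyclisation of a vinyldiazo compound to a 3H-pyrazole, 58 steps: -2.4 kcal/mol, 41%. In this step's class the bonds have come within 2 points of the class's median in eight of ten or more of the steps: so much to allow for on a next step of the class. At the more reliable ωB97M-V/def2-TZVP the median reaction energy for the 1,5-electrocyclisation of a vinyldiazo compound to a 3H-pyrazole would be about -9 kcal/mol in place of -2.4 kcal/mol.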